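I start with the drawing: `CCC[C:8](=[C:4]=[O:3])[C:9](C)=[O:5].C1C[C:1](=[O:2])C1>>CCC[C:8]1=[C:9](C)[O:5][C:1]2(CCC2)[O:2][C:4]1=[O:3]`. On the left, C8 carries a propyl chain and has two carbon neighbours besides: C4, the ketene carbon with O3 on it, and C9, which bears a methyl group and the carbonyl oxygen O5. In the other molecule, C1 is the carbonyl carbon of a four-membered ring, with O2 on it and a ring methylene group on each side.

Now I work out what must change. Two bonds form. O5-C1 is one new bond, and C4-O2 is the other. C9-C8 rises to a double bond. O5-C9 drops to a single bond, C8-C4 drops to a single bond, and C1-O2 drops to a single bond. That gives `CCCC1=C(C)OC2(CCC2)OC1=O`. The product holds a six-membered ring, and one of its carbons is shared with the four-membered ring. The step drawn here, read from left to right, is a [4+2] cycloaddition of an alpha-oxoketene with a carbonyl compound to a 1,3-dioxin-4-one.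

So what is open? How high is the barrier? What is the reaction energy? And how far do these numbers differ from level to level?

I fix the ground. The saddle point and the minima on both sides were optimised at B3LYP-D3(BJ)/def2-SVP, and every other level here is a single point on those geometries. What follows is electronic energy at B3LYP-D3(BJ)/def2-SVP in the gas phase wherever nothing else is named, with each barrier counted from the separated molecules.

I begin with the level of the geometries, where the calculation finds a 2.2 kcal/mol barrier in electronic energy above the separated molecules at B3LYP-D3(BJ)/def2-SVP in the gas phase. For the whole step I take a reaction energy of -30.6 kcal/mol in electronic energy between the separate, relaxed molecules of the two sides at B3LYP-D3(BJ)/def2-SVP in the gas phase.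

Next I take B3LYP-D3(BJ)/def2-TZVP. Here I get a 6.9 kcal/mol barrier in electronic energy above the separated molecules at B3LYP-D3(BJ)/def2-TZVP//B3LYP-D3(BJ)/def2-SVP in the gas phase. The whole step carries a reaction energy of -22.0 kcal/mol in electronic energy between the separate, relaxed molecules of the two sides at B3LYP-D3(BJ)/def2-TZVP//B3LYP-D3(BJ)/def2-SVP in the gas phase. I write down the shift: going from B3LYP-D3(BJ)/def2-SVP to B3LYP-D3(BJ)/def2-TZVP//B3LYP-D3(BJ)/def2-SVP, in electronic energy in the gas phase, raises the barrier, counted from the separated molecules, by 4.8 kcal/mol.

Now I turn to M06-2X/6-31G(d). The saddle point stands at a 4.5 kcal/mol barrier in electronic energy above the separated molecules at M06-2X/6-31G(d)//B3LYP-D3(BJ)/def2-SVP in the gas phase. For the whole step I note a reaction energy of -37.2 kcal/mol in electronic energy between the separate, relaxed molecules of the two sides at M06-2X/6-31G(d)//B3LYP-D3(BJ)/def2-SVP in the gas phase. One shift remains: going from B3LYP-D3(BJ)/def2-SVP to M06-2X/6-31G(d)//B3LYP-D3(BJ)/def2-SVP, in electronic energy in the gas phase, raises the barrier, counted from the separated molecules, by 2.3 kcal/mol. Outside that comparison, ωB97M-V/def2-TZVP, which benchmarks usually find more accurate, gives this step a reaction energy of -30.0 kcal/mol on the same geometries. ωB97M-V/def2-TZVP also gives this step a barrier of 6.3 kcal/mol, though there it is not clearly the better level.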